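The forecaster thought at once of a ring closure along one conjugated chain. The reactant `[CH2:7]=[CH:4]/[CH:8]=[CH:2]\[C:6](=[O:3])CCC` carries a carbonyl oxygen, O3, at one end of a chain of six atoms and a terminal methylene carbon, C7, at the other; between them stand C6, C2, C8 and C4. In the product `CCC[C:6]1=[CH:2][CH:8]=[CH:4][CH2:7][O:3]1` these six atoms make up a six-membered ring, and a propyl group stays on C6. As drawn, C7-O3 forms and nothing breaks. C4-C8 rises to a double bond and C2-C6 rises to a double bond, while C7-C4 drops to a single bond, C8-C2 drops to a single bond and C6-O3 drops to a single bond.

The forecaster reasoned that the double bond in the middle of the chain already has the geometry that brings the two ends near each other. It reasoned that the reactant would therefore pay only for swinging the vinyl end toward the oxygen and for bending C7 out of its flat arrangement. The barrier was expected to come mainly from the loss of conjugation in the dienone, and the forecaster assumed that tying up the chain would add an entropy cost. The propyl group should, in the forecaster's view, do hardly anything to the barrier. The forecaster argued that a carbonyl double bond is traded for a single bond to oxygen plus a further double bond between carbons (a mistaken tally, since the net trade is only the carbonyl π bond for a new σ bond to oxygen), so that the two sides should lie close in energy. From that balance the forecaster inferred a transition state midway between reactant and product. For the new bond it guessed a distance that it thought usual for a closure of this kind ending on oxygen.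

The geometry of the saddle point comes before any energy. The optimised structure has C7-O3 at 1.97 Å at the transition state, against C7-O3 at 1.43 Å at the product end of the path. On this distance, the blind forecast of 2.05 Å for C7-O3 at the transition state was 0.08 Å too long, which counts as a hit.

How far along is the electronic reorganisation at that point? A word on definitions is needed here: the charges are IAO charges and the bond orders are of Wiberg's kind, in the IAO basis, at B3LYP-D3(BJ)/def2-SVP. The new contact shows a bond order of 0.38 for C7-O3 at the transition state, and the carbonyl bond retains a bond order of 1.52 for C6-O3. Along the carbon chain the analysis finds a bond order of 1.43 for C7-C4, a bond order of 1.41 for C4-C8 and a bond order of 1.43 for C8-C2, and then a bond order of 1.27 for C2-C6. Expressed as progress, C7-O3 has made 38% of its change in bond order. As to the shape of the path, the path has a single stage. The blind forecast that the transition state would be central does not hold: the transition state is early.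

The energies remain, and their convention is stated once: energies are given in free energy (harmonic, 1 M) at ωB97X-D/def2-SVP//B3LYP-D3(BJ)/def2-SVP in the gas phase, unless something else is named, and a barrier is counted from the minimum at the reactant end of the path. Between the two ends the calculation gives a reaction energy of -3.8 kcal/mol in free energy (harmonic, 1 M) between the minima at the two ends of the path at ωB97X-D/def2-SVP//B3LYP-D3(BJ)/def2-SVP in the gas phase. The closure has a barrier in free energy (harmonic, 1 M) above the minimum at the reactant end of the path at ωB97X-D/def2-SVP//B3LYP-D3(BJ)/def2-SVP in the gas phase that comes to 20.2 kcal/mol. For this quantity, the blind forecast of 24.0 kcal/mol for the barrier in free energy (harmonic, 1 M) above the minimum at the reactant end of the path at ωB97X-D/def2-SVP//B3LYP-D3(BJ)/def2-SVP in the gas phase was 3.8 kcal/mol too high.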